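Start with the drawing, `C[C:9]([OH:2])([CH2:1][C:3](O)=[O:6])[CH2:8]N`, and look at what hangs on each reacting atom. C9 is a fully substituted carbon: it carries a methyl group, the hydroxyl group made of O2 and H2, the aminomethyl carbon C8, and the methylene C1. C1 in turn holds the carboxyl carbon C3, whose carbonyl oxygen is O6. Now compare with the products, `[H]/[O+]=[C-:3]\[OH:6]` and `C[C:9](=[O:2])[CH2:1][CH2:8]N`. What has to happen? C1-C3 breaks, C9-C8 breaks and O2-H2 breaks, while C1-C8 forms and O6-H2 forms. C9-O2 rises to a double bond, C3-O6 drops to a single bond, and the bond from C3 to its other oxygen becomes double in the product as drawn. The reacting atoms make a ring of seven at the saddle point.

What would you guess from the structures alone? The forecaster pictured the aminomethyl carbon as bridging its old and its new partner. It reasoned that a migrating carbon should let go of its old bond faster than it takes up the new one, because it would have to loosen before it could engage the carbon that the carboxyl group is leaving. For the barrier, the forecaster argued that a strong carbon-carbon bond would have to be cut to release a high-energy carbene. The forecaster thought that a saturated migrating group would offer no pi system to support the bridge, and it expected the proton relay to be awkward while two carbon-carbon bonds reorganise.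

Now the geometry. The optimised saddle point shows lengths of 2.25 Å for C1-C8 and 1.33 Å for O6-H2 and 2.46 Å for C1-C3 and 2.19 Å for C9-C8 and 1.12 Å for O2-H2 at the transition state. On the new bond to C8: the forecast of 2.15 Å for C1-C8 was 0.10 Å too short, which counts as a hit. The forecast of 1.95 Å for C9-C8 was 0.24 Å too short.

How far has each bond come? One convention is needed here: by bond order is meant the Wiberg bond order in the IAO basis, by charge the IAO charge. For the old bond of the migrating carbon, C9-C8 stands at 72% of its change in bond order at the transition state, and for its new one, C1-C8 stands at 30% of its change in bond order. The blind forecast that C9-C8 would be further along than C1-C8 at the transition state holds: at the transition state, C1-C8 is less advanced than C9-C8. The departing carboxyl carbon tells you about the sequence, for along the path C1-C3 changes before C1-C8. And the proton? In the calculation along the path O6-H2 and O2-H2 change together.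

Which motion carries you over the top? The saddle point has a single imaginary frequency of 662i cm-1, and of the stretching of the several forming and breaking bonds in the imaginary mode, O6-H2 makes up 49%.

How high is it? You need the bookkeeping: barriers are counted from the minimum at the reactant end of the path; unless something else is named they are given in electronic energy, in the gas phase, at B3LYP-D3(BJ)/def2-SVP. The calculation gives a barrier of 99.2 kcal/mol in electronic energy above the minimum at the reactant end of the path at B3LYP-D3(BJ)/def2-SVP in the gas phase. As to that height, the blind forecast of 62.0 kcal/mol for the barrier in electronic energy above the minimum at the reactant end of the path at B3LYP-D3(BJ)/def2-SVP in the gas phase was 37.2 kcal/mol too low.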